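The ring of reacting atoms at the saddle point of `C/[N:7]=[CH:4]/[C:1](C)(C)[C:6]#N>>C[N:7]([C:6]#N)[CH:4]=[C:1](C)C` has four members: C1, C6, N7 and C4. What can be read from the drawing alone? The cyano group stands on C1 in the reactant and on N7 in the product. N7 keeps its methyl group, and C1 keeps its two. So N7-C6 forms and C1-C6 breaks. C1-C4 rises to a double bond, and C4-N7 drops to a single bond.

None of that gives a height, and a careful reader asks at once which level of theory any height belongs to. The saddle point and the minima on both sides were optimised at B3LYP-D3(BJ)/def2-SVP. Every other level in this account is a single point on those geometries. Three things are open. How high is the barrier at the geometry's own level? What do the other levels give for it? And how large is the shift at each?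

What follows is electronic energy at B3LYP-D3(BJ)/def2-SVP in the gas phase wherever nothing else is named, with each barrier counted from the minimum at the reactant end of the path. For the height of the saddle point, the calculation has a 63.8 kcal/mol barrier in electronic energy above the minimum at the reactant end of the path at B3LYP-D3(BJ)/def2-SVP in the gas phase. The product side needs its own number, and that is a reaction energy in electronic energy between the minima at the two ends of the path at B3LYP-D3(BJ)/def2-SVP in the gas phase that comes to 4.0 kcal/mol.

Is that barrier a property of the step, or of one level? Only another level can say. Next by name comes a level on the same basis set. Its single point yields a 64.0 kcal/mol barrier in electronic energy above the minimum at the reactant end of the path at B3LYP/def2-SVP//B3LYP-D3(BJ)/def2-SVP in the gas phase. For the two ends of the step, this single point supplies a reaction energy in electronic energy between the minima at the two ends of the path at B3LYP/def2-SVP//B3LYP-D3(BJ)/def2-SVP in the gas phase that comes to 4.0 kcal/mol. What, then, is the shift? Going from B3LYP-D3(BJ)/def2-SVP to B3LYP/def2-SVP//B3LYP-D3(BJ)/def2-SVP, in electronic energy in the gas phase, moves the barrier, counted from the minimum at the reactant end of the path, by 0.2 kcal/mol, which counts as about the same.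

The last level differs from the geometry's own in both functional and basis set. What does its single point say about the same saddle point? It comes to a 69.7 kcal/mol barrier in electronic energy above the minimum at the reactant end of the path at ωB97M-V/def2-TZVP//B3LYP-D3(BJ)/def2-SVP in the gas phase. The product side appears here as a reaction energy in electronic energy between the minima at the two ends of the path at ωB97M-V/def2-TZVP//B3LYP-D3(BJ)/def2-SVP in the gas phase that comes to 8.4 kcal/mol. One question remains, the size of this shift. Going from B3LYP-D3(BJ)/def2-SVP to ωB97M-V/def2-TZVP//B3LYP-D3(BJ)/def2-SVP, in electronic energy in the gas phase, raises the barrier, counted from the minimum at the reactant end of the path, by 5.9 kcal/mol.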